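The bonds that form and break come first in any answer, and the step reads: `[RhH2+:5]<-1<-2(<-[P:8](C)(CC[P:4]1(C)C)C)(<-[CH:7]([C@H]([O:1]C/C=C/c1ccc(O)cc1)c1ccc(cc1)O)=[CH2:3]2)<-[OH:6]C>>[RhH+:5]<-1([C@@H:7]([CH3:3])[C@@H](c2ccc(O)cc2)[O:1]C/C=C/c2ccc(cc2)O)(<-[P:4](C)(C)CC[P:8]1(C)C)<-[OH:6]C`

C3-H5 forms while Rh5-H5 and Rh5-C3 turn into an agostic contact. What happens here is a hydride shift from a cationic rhodium dihydride to the end carbon of a bound alkene. The alkene sits side-on on Rh5 through C7 and C3, with C3 as its end carbon. C7 carries a benzylic carbon bearing a hydroxyphenyl ring and the ether oxygen O1, and beyond O1 an allyl chain ends in another hydroxyphenyl ring. The source of both energies and geometries is OrbMol v2 (a neural network potential). Another hydride without a label stays on Rh5 from the start to the end. The ligands on Rh5 at the start include bis(dimethylphosphino)ethane and methanol. At the start the alkene is already lined up with the bond from Rh5 to H5. The system bears one positive charge overall, with no counterion.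

The forecaster had the kind of step, the drawing and a short note on the start, and no number. It read Rh5 as a cationic centre carrying a pair of hydrides, took the methyl-bearing diphosphine as a strong donor and the methanol as a weak one, and judged that little reorganisation was needed. It reasoned that the positive charge made the alkene more electrophilic and that a hydride opposite P4 or P8 was labile, and both points suggested a low barrier. It weighed the secondary alkyl left on C7, whose branch cost some crowding and pushed the barrier up a little, and it thought the withdrawing oxygen and aryl group mattered little for the transfer itself. It gave the methanol and a weak contact through H6 only a minor role. It recalled that insertions into late-metal hydrides tend to have small barriers, took the agostic-like alkyl to lie close in energy to the start, and committed to a single figure. It pictured an early to central saddle point, with H5 shared between metal and carbon yet still strongly held by Rh5.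

The calculation now gives its answer. OrbMol v2 aims to copy ωB97M-V/def2-TZVPD; a small network trained at this level on similar steps corrected its electronic energies. Zero-point energy is left out of the electronic energies, while a hydrogen moves in this step. Barriers start from the starting minimum, in gas-phase electronic energy. The path takes a climb of 5.0 kcal/mol to the saddle point. One initial conformer lies behind the barrier. On the barrier the forecaster said 7.0 kcal/mol, which is 2.0 kcal/mol too high. End minus start is -0.4 kcal/mol, too little to call one the lower.

The geometry follows the moving atom first. Rh5-H5 runs from 1.58 Å through 1.63 Å at the top to 1.86 Å. On Rh5-H5 at the saddle the forecaster said 1.66 Å, which is 0.03 Å too long. No length is given for C3-H5 at the transition state, where the method is less sure. C3-H5 is 1.18 Å at the finish. At the end H5 and C3 are held by Rh5 in an agostic contact that is not drawn. The remaining distances around the metal complete the picture. Rh5-C3 moves from 2.26 Å at the outset to 2.24 Å at the top and to 2.33 Å at the finish. Rh5-C7 goes from 2.15 Å at the top to 2.07 Å at the finish. At the top C7-C3 stands at 1.42 Å; it is 1.38 Å at the outset and 1.50 Å at the finish. At the top the angle C7-Rh5-H5 comes to about 80°; it is about 105° at the outset and 69° at the finish. The chelate comes next. Rh5-P8 goes from 2.37 Å at the outset to 2.31 Å at the top and to 2.22 Å at the finish. At the outset Rh5-P4 is 2.25 Å, at the top 2.30 Å, at the finish 2.35 Å. At the top the contact H6···O1 stands at 1.7 Å; it is 1.7 Å at the outset and 1.6 Å at the finish. Forms with the ligands rearranged were not computed. Only this step of the cycle was calculated.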